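Let us read the reactant `[H]/N=[C:1](\C/[C:9](C(=O)O)=[N:2]/[H])[CH2:8][OH:3]` as it is drawn. C1 is an imine carbon, and it carries the hydroxymethyl group, whose carbon is C8 and whose oxygen O3 holds H3. One methylene separates C1 from C9. C9 is the second imine carbon, doubly bonded to N2, and it also bears the carboxylic acid group.

Now the products, `[O:3]=[CH2:8]` and `[H]/N=[C:1]1\C[C:9]1(C(=O)O)[NH2:2]`. Formaldehyde leaves, so C8-C1 breaks and O3-H3 breaks, while C8-O3 rises to a double bond. H3 ends up on nitrogen, so N2-H3 forms, and C9-N2 drops to a single bond. C9-C1 forms, and with the methylene between these two carbons a three-membered carbon ring closes in the product, with the imine on C1 still in place outside that ring. At the saddle point the reacting atoms C1, C8, O3, H3, N2 and C9 form a ring of six atoms.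

Four bonds are made or broken in this step. How high is the barrier, and how much does its value move when we keep the geometries and change the level? We need a convention before any energy goes on the board: what follows is electronic energy at B3LYP-D3(BJ)/def2-SVP in the gas phase wherever nothing else is named, with each barrier counted from the minimum at the reactant end of the path.

For the barriers, the calculation gives the following: with the saddle point and the minima on both sides kept as optimised at B3LYP-D3(BJ)/def2-SVP, the barrier in electronic energy above the minimum at the reactant end of the path in the gas phase comes to 68.3 kcal/mol at B3LYP-D3(BJ)/def2-SVP, 68.9 kcal/mol at B3LYP/def2-SVP, 75.9 kcal/mol at M06-2X/def2-TZVP and 76.7 kcal/mol at ωB97M-V/def2-TZVP.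

The reaction energies come next, level after level. At the geometry's own level the calculation gives a 36.3 kcal/mol reaction energy in electronic energy between the minima at the two ends of the path at B3LYP-D3(BJ)/def2-SVP in the gas phase. Next we write a 35.3 kcal/mol reaction energy in electronic energy between the minima at the two ends of the path at B3LYP/def2-SVP//B3LYP-D3(BJ)/def2-SVP in the gas phase. Then we have a 35.9 kcal/mol reaction energy in electronic energy between the minima at the two ends of the path at M06-2X/def2-TZVP//B3LYP-D3(BJ)/def2-SVP in the gas phase. The fourth entry is a 36.6 kcal/mol reaction energy in electronic energy between the minima at the two ends of the path at ωB97M-V/def2-TZVP//B3LYP-D3(BJ)/def2-SVP in the gas phase.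

Now we take the shifts of the barrier against the geometry's own level, in the same order. According to the calculation, in electronic energy in the gas phase, the change from B3LYP-D3(BJ)/def2-SVP to B3LYP/def2-SVP//B3LYP-D3(BJ)/def2-SVP moves the barrier, counted from the minimum at the reactant end of the path, by 0.6 kcal/mol, which counts as about the same. Going on along the board, in electronic energy in the gas phase, the change from B3LYP-D3(BJ)/def2-SVP to M06-2X/def2-TZVP//B3LYP-D3(BJ)/def2-SVP raises the barrier, counted from the minimum at the reactant end of the path, by 7.6 kcal/mol. And for the remaining level, in electronic energy in the gas phase, the change from B3LYP-D3(BJ)/def2-SVP to ωB97M-V/def2-TZVP//B3LYP-D3(BJ)/def2-SVP raises the barrier, counted from the minimum at the reactant end of the path, by 8.4 kcal/mol.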